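Student: How far does the barrier of this step differ from one level of theory to another?

Tutor: Let us take that slowly, and look first at what sits on the reacting atoms in `C[c:8]1nc[cH:5][n:1][n:7]1.C[C:2]#[C:6]Br>>C[c:8]1nc[cH:5][c:6](Br)[c:2]1C.[N:1]#[N:7]`. In the ring on the left, a methyl group sits on C8 and a hydrogen on C5. C8 is bonded to N7, C5 is bonded to N1, and the two nitrogens N1 and N7 are neighbours. In the alkyne, C2 carries a methyl group and C6 carries a bromine.

Now compare the two sides of the drawing. C8-C2 and C5-C6 are the new bonds, while C8-N7 and N1-C5 break. N1 and N7 leave the ring as `N#N`. What remains is `C[c:8]1nc[cH:5][c:6](Br)[c:2]1C`, with methyl groups on C8 and C2 and the bromine on C6.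

As drawn, from left to right, this step is a Diels-Alder reaction of a triazine or pyridazine with an alkyne in which dinitrogen leaves in the same kinetic step. From the saddle point the path followed at this level leads down to the aromatic ring and dinitrogen and passes the bicyclic adduct's geometry without stopping at a minimum.

The saddle point and the minima on both sides were optimised at B3LYP-D3(BJ)/def2-SVP. Every other level you will meet here is a single point on those geometries. That leaves two questions for us. How high does this saddle point stand at each level? And how far does each single point lie from the geometry's own level? We will take them in turn, and one convention comes with them: energies are given in electronic energy at B3LYP-D3(BJ)/def2-SVP in the gas phase, unless something else is named, and a barrier is counted from the separated molecules.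

Begin where the geometry was found, which gives a barrier in electronic energy above the separated molecules at B3LYP-D3(BJ)/def2-SVP in the gas phase that comes to 21.8 kcal/mol. Now go through the single points one at a time. The first of them brings a barrier in electronic energy above the separated molecules at B3LYP/6-31G(d)//B3LYP-D3(BJ)/def2-SVP in the gas phase that comes to 30.9 kcal/mol. Keep the same functional name and change the basis set, and the calculation arrives at a barrier in electronic energy above the separated molecules at B3LYP/def2-SVP//B3LYP-D3(BJ)/def2-SVP in the gas phase that comes to 32.0 kcal/mol. With another functional and another basis set, the last single point brings a barrier in electronic energy above the separated molecules at M06-2X/def2-TZVP//B3LYP-D3(BJ)/def2-SVP in the gas phase that comes to 26.9 kcal/mol.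

You may also ask about the whole change from left to right, from the two reactants to the ring and dinitrogen. Where the geometry was found, the result is a -100.2 kcal/mol reaction energy in electronic energy between the separate, relaxed molecules of the two sides at B3LYP-D3(BJ)/def2-SVP in the gas phase. The next entry is a -96.1 kcal/mol reaction energy in electronic energy between the separate, relaxed molecules of the two sides at B3LYP/6-31G(d)//B3LYP-D3(BJ)/def2-SVP in the gas phase. After it stands a -95.1 kcal/mol reaction energy in electronic energy between the separate, relaxed molecules of the two sides at B3LYP/def2-SVP//B3LYP-D3(BJ)/def2-SVP in the gas phase. The last is a -101.1 kcal/mol reaction energy in electronic energy between the separate, relaxed molecules of the two sides at M06-2X/def2-TZVP//B3LYP-D3(BJ)/def2-SVP in the gas phase.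

That brings us back to your question, so let us return to the barrier and take the single points in the same order. Set against B3LYP-D3(BJ)/def2-SVP, B3LYP/6-31G(d)//B3LYP-D3(BJ)/def2-SVP raises the barrier, counted from the separated molecules, by 9.1 kcal/mol, both in electronic energy in the gas phase. Next, set against B3LYP-D3(BJ)/def2-SVP, B3LYP/def2-SVP//B3LYP-D3(BJ)/def2-SVP raises the barrier, counted from the separated molecules, by 10.2 kcal/mol, both in electronic energy in the gas phase. Finally, set against B3LYP-D3(BJ)/def2-SVP, M06-2X/def2-TZVP//B3LYP-D3(BJ)/def2-SVP raises the barrier, counted from the separated molecules, by 5.1 kcal/mol, both in electronic energy in the gas phase.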